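`c1ccc([N+:7](=[CH2:5])[O-:3])cc1.N#CC[CH:8]=[CH2:1]`

A phenyl ring sits on the nitrogen N7 of one molecule, and a cyanomethyl chain sits on the alkene carbon C8 of the other: `c1ccc([N+:7](=[CH2:5])[O-:3])cc1.N#CC[CH:8]=[CH2:1]>>N#CC[C@@H:8]1[O:3][N:7](c2ccccc2)[CH2:5][CH2:1]1`. The step drawn here, read from left to right, is a 1,3-dipolar cycloaddition of a nitrone to an alkene. In the nitrone, N7 bears a formal positive charge and three substituents: the phenyl ring, the oxygen O3 with its formal negative charge, and the methylene carbon C5, joined to N7 by a double bond. C5 carries two hydrogens and no other group, and O3 is bonded to N7 alone. The phenyl ring therefore stands one atom away from each of the two nitrone atoms that gain a new bond. The alkene is terminal. C1 is a methylene end with two hydrogens, while C8 carries one hydrogen and the chain, so one methylene group lies between C8 and the cyano group. Two bonds form: C5-C1 joins the methylene carbon of the nitrone to the methylene end of the alkene, and O3-C8 joins the nitrone oxygen to the substituted alkene carbon. C5-N7 drops to a single bond, and C1-C8 drops to a single bond. The phenyl ring and the cyano group stay where they are drawn. At the saddle point, C5, C1, C8, O3 and N7 form a ring of five atoms, and the transition state is endo. The product is an isoxazolidine, with a new saturated five-membered ring and no formal charges: N7 bears the phenyl ring, and C8, now a stereocentre bonded to O3, bears the cyanomethyl chain. The geometries come from B3LYP-D3(BJ)/def2-SVP; the barriers, electronic energies in the gas phase, count from the separated molecules. From B3LYP/def2-SVP to B3LYP-D3(BJ)/def2-SVP this step's barrier goes from 11.8 kcal/mol to 2.2 kcal/mol: by -9.6 kcal/mol. For that change the class's median is -8.6 kcal/mol over 299 steps computed alike; eight of ten lie between -10.1 kcal/mol and -7.3 kcal/mol; this step lies inside that span. A next step of this class computed alike: its barrier at B3LYP/def2-SVP plus the class's median, give or take 1.5 kcal/mol, is what to expect at B3LYP-D3(BJ)/def2-SVP: it held in eight of ten or more of these steps. This step's own sum, 3.2 kcal/mol, misses its barrier at B3LYP-D3(BJ)/def2-SVP by 1.0 kcal/mol: within the allowance; with nothing added the two barriers lie 9.6 kcal/mol apart; this step is itself among the 299 steps counted.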